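The opening thought on seeing `COC/[C:9](C)=[S+:3]/[O-:6].COC(=O)[CH:8]=[CH2:5]>>COC[C@:9]1(C)[S:3][O:6][CH2:5][C@H:8]1C(=O)OC` concerns the atoms C9, S3 and O6 of one molecule and the atoms C8 and C5 of the other. As drawn, from left to right, this step is a 1,3-dipolar cycloaddition of a sulfine (a thiocarbonyl oxide) to an alkene. Partner A is `COC/[C:9](C)=[S+:3]/[O-:6]`, which bears S3, O6 and C9, and partner B is `[CH2:5]=[CH:8]C(=O)OC`, which bears C5 and C8. As drawn, the product holds a ring of five atoms, C9, S3, O6, C5 and C8, and the new bonds C9-C8 and O6-C5 close it. C9 carries a methyl group and a methoxymethyl group, C8 carries the ester group, and C5 is the unsubstituted end of the alkene.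

The forecaster reasoned that the terminal oxygen O6 should carry the negative charge and act as the nucleophilic end of the three-atom unit. It reasoned that the electrophilic site of the alkene should be the unsubstituted carbon C5. The forecaster concluded that O6-C5 should be the more advanced of the two new bonds at the transition state. It argued that C9-C8 should form with difficulty because that bond should link a carbon becoming quaternary to the carbon bearing the ester group. The forecaster expected that bond to have a weaker electronic drive and to stay noticeably longer at the transition state.

The forecaster judged that the height of the climb should depend on two new sigma bonds gained against the alkene pi bond and the conjugation of the dipole given up. It thought that the quaternary centre at C9 should add to the cost. The forecaster expected a strongly exothermic step with a strong new carbon-carbon bond and a new ring. It concluded that the transition state should be central given the partly developed oxygen-carbon bond.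

The calculation can now be taken point by point. Energies are given in electronic energy at B3LYP-D3(BJ)/def2-TZVP//B3LYP-D3(BJ)/def2-SVP in the gas phase, unless something else is named, and a barrier is counted from the separated molecules. The path runs in one stage. Across the whole step the calculation finds a reaction energy of -20.4 kcal/mol in electronic energy between the separate, relaxed molecules of the two sides at B3LYP-D3(BJ)/def2-TZVP//B3LYP-D3(BJ)/def2-SVP in the gas phase. The climb comes out as a barrier in electronic energy above the separated molecules at B3LYP-D3(BJ)/def2-TZVP//B3LYP-D3(BJ)/def2-SVP in the gas phase that comes to 18.9 kcal/mol. The blind forecast of 18.0 kcal/mol for the barrier in electronic energy above the separated molecules at B3LYP-D3(BJ)/def2-TZVP//B3LYP-D3(BJ)/def2-SVP in the gas phase came out 0.9 kcal/mol too low, which counts as a hit.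

Geometry comes next. The reacting atoms at the transition state form a ring of five atoms in an exo shape, with the ester carbonyl group s-trans to the reacting C8-C5 double bond. The optimised structure has C9-C8 at 2.39 Å at the transition state. The forecast of 2.35 Å for C9-C8 came out 0.04 Å too short, which counts as a hit. The other new bond appears as O6-C5 at 1.98 Å. The forecast of 2.05 Å for O6-C5 came out 0.07 Å too long, which counts as a hit. For comparison, the product end of the path has C9-C8 at 1.57 Å at the product end of the path and O6-C5 at 1.43 Å.

The electronic side of the step needs its own convention. Charges are IAO charges and bond orders are Wiberg bond orders in the IAO basis, at B3LYP-D3(BJ)/def2-SVP. The frontier orbitals of the two partners are a natural place to begin. Partner A brings the HOMO of partner A at -6.3 eV at B3LYP-D3(BJ)/def2-SVP and the LUMO of partner A at -1.7 eV at B3LYP-D3(BJ)/def2-SVP. Partner B brings the HOMO of partner B at -7.6 eV at B3LYP-D3(BJ)/def2-SVP and the LUMO of partner B at -1.4 eV at B3LYP-D3(BJ)/def2-SVP. The gap from the HOMO of partner A to the LUMO of partner B at B3LYP-D3(BJ)/def2-SVP, 4.9 eV, is smaller than the gap from the HOMO of partner B to the LUMO of partner A at B3LYP-D3(BJ)/def2-SVP, 5.9 eV. Turning to the flow of charge between the partners, partner A has given up 0.04 e of charge at the transition state, and partner B has taken up 0.04 e of charge at the transition state.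

How far have the bonds come at the saddle point? The new contacts carry C9-C8 with a bond order of 0.29 at the transition state and O6-C5 with a bond order of 0.43. The remaining bonds of the ring appear as C9-S3 with a bond order of 1.31, C8-C5 with a bond order of 1.44 and S3-O6 with a bond order of 1.09. Progress along each new bond can be put in terms of that change. C9-C8 has made 30% of its change in bond order, and O6-C5 has made 44% of its change in bond order. On average the two forming bonds stand at 37% of their change in bond order, and the same structure has a synchronicity of 0.82 at the transition state. The blind forecast that the transition state would be central does not hold: the transition state is early. For steps of this kind the more reliable ωB97M-V/def2-TZVP puts the reaction energy about 10 kcal/mol lower than B3LYP-D3(BJ)/def2-TZVP does, which would make it about -30 kcal/mol for this step.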